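How does the step `C[Si:4](C)(C)[N:6](c1ccc(Br)cc1)[CH:3]=[O:1]>>C[Si:4](C)(C)[O:1]/[CH:3]=[N:6]/c1ccc(Br)cc1` run from its reactant to its product? In the reactant `C[Si:4](C)(C)[N:6]([CH:3]=[O:1])c1ccc(Br)cc1`, N6 bears three groups: the trimethylsilyl group through Si4, the formyl group through C3, and a bromophenyl ring. C3 carries one hydrogen and the doubly bonded O1. Si4 carries three methyl groups besides N6. In `C[Si:4](C)(C)[O:1]/[CH:3]=[N:6]/c1ccc(Br)cc1`, Si4 sits on O1, while N6 keeps the bromophenyl ring and is doubly bonded to C3. Comparing the two sides, Si4-O1 forms and Si4-N6 breaks. N6-C3 rises to a double bond and C3-O1 drops to a single bond.

The step drawn here, read from left to right, is a 1,3-shift of a silyl group from nitrogen to oxygen.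

From the structures alone the forecaster reasoned that silicon would expand its coordination and let O1 bond to Si4 while Si4-N6 stayed largely intact. It argued that the affinity of silicon for the more electronegative oxygen would put Si4-O1 ahead of Si4-N6. The forecaster reasoned that O1 would carry negative charge in the reactant and act as a ready nucleophile toward Si4. It thought that N6 would depart only after O1 had taken hold of Si4. The forecaster argued that the bromophenyl group would make N6 a somewhat better leaving partner and lower the climb slightly. The forecaster judged that five-coordinate silicon would hold the reacting atoms together, and the barrier should be moderate. The transition state should lie roughly midway with both silicon bonds partly formed. The path should run in a single stage, and the forecaster reasoned that no intermediate could be stabilized.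

The level is B3LYP-D3(BJ)/def2-SVP in the gas phase and the energies are given in electronic energy, unless something else is named; a barrier is counted from the minimum at the reactant end of the path. By bond order is meant the Wiberg bond order in the IAO basis.

Start with Si4 and its distances to O1 and N6: 1% into the stretch of the path in which the bonds change, the electronic energy at B3LYP-D3(BJ)/def2-SVP in the gas phase stands at 7.8 kcal/mol above the minimum at the reactant end of the path; Si4-O1 is 2.66 Å long (bond order 0.06), Si4-N6 is 1.88 Å long (0.69).

Where does the transition state lie? The transition state lies at 38% of the stretch of the path in which the bonds change. At that saddle point the calculation gives a barrier in electronic energy above the minimum at the reactant end of the path at B3LYP-D3(BJ)/def2-SVP in the gas phase that comes to 20.1 kcal/mol. Beside it stands a barrier in electronic energy above the minimum at the reactant end of the path at ωB97M-V/def2-TZVP//B3LYP-D3(BJ)/def2-SVP in the gas phase that comes to 18.5 kcal/mol. On the height of the climb, the blind forecast of 24.0 kcal/mol for the barrier in electronic energy above the minimum at the reactant end of the path at B3LYP-D3(BJ)/def2-SVP in the gas phase came out 3.9 kcal/mol too high. The blind forecast that the transition state would be central holds: judged by how far the bond changes have come, the transition state is central.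

Do Si4-O1 and Si4-N6 change together or one after the other? Si4-O1 reaches half of its change at 37% of the stretch of the path in which the bonds change; Si4-N6 reaches half of its change at 43% of that stretch. The blind forecast that Si4-O1 would change before Si4-N6 along the path has the numbers leaning for it: they put Si4-O1 ahead, though not by enough on every measure for a firm call. As for the shape of the whole profile, the forecast that the path would run in one stage holds: the path runs in one stage.

Then look again at Si4, O1 and N6: 98% into the stretch of the path in which the bonds change, the electronic energy at B3LYP-D3(BJ)/def2-SVP in the gas phase stands at 7.6 kcal/mol above the minimum at the reactant end of the path; Si4-O1 is 1.77 Å long (bond order 0.65), Si4-N6 is 2.67 Å long (0.07). At 98% of that stretch the path is not yet at its end: the energy there lies 5.6 kcal/mol above the minimum at the product end of the path. The step has a 2.0 kcal/mol reaction energy in electronic energy between the minima at the two ends of the path at B3LYP-D3(BJ)/def2-SVP in the gas phase.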